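`CC(=O)[C:1](C)=[N+:7]=[N-:8].CC[C:6](C)=[S:4]`

Five atoms make up the ring at the saddle point, C1, N7, N8, C6 and S4, in the step `CC(=O)[C:1](C)=[N+:7]=[N-:8].CC[C:6](C)=[S:4]>>CC[C@:6]1(C)[N:8]=[N:7][C@@:1](C)(C(C)=O)[S:4]1`. The step drawn here, read from left to right, is a 1,3-dipolar cycloaddition of a diazo compound to a thiocarbonyl group.

C1 is the diazo carbon: it carries a methyl group and an acetyl group, N7 is bonded to it, and N8 is bonded to N7. C6 carries a methyl group and an ethyl group and is double-bonded to S4. In the drawing, C1-S4 forms and N8-C6 forms. C1-N7 drops to a single bond, and S4-C6 drops to a single bond. At the saddle point the arrangement is s-cis: the carbonyl group on C1 has its oxygen on the same side of its bond to C1 as the double bond C1-N7.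

The saddle point and the minima on both sides were optimised at B3LYP-D3(BJ)/def2-SVP in the gas phase. Each other level in these notes is a single point on those structures. Open questions: how high is the barrier at the optimisation level, what does each other level give, and what does the reaction energy come to at each of them?

What follows is electronic energy at B3LYP-D3(BJ)/def2-SVP in the gas phase, with each barrier counted from the separated molecules, wherever nothing else is named. My anchor for these notes is a barrier of 4.1 kcal/mol at B3LYP-D3(BJ)/def2-SVP in the gas phase, in electronic energy, above the separated molecules. The first single point gives a barrier of 14.4 kcal/mol at B3LYP/6-31G(d)//B3LYP-D3(BJ)/def2-SVP in the gas phase, in electronic energy, above the separated molecules. The second comes to a barrier of 13.8 kcal/mol at B3LYP/def2-SVP//B3LYP-D3(BJ)/def2-SVP in the gas phase, in electronic energy, above the separated molecules. For the third, the calculation has a barrier of 7.9 kcal/mol at B3LYP-D3(BJ)/def2-TZVP//B3LYP-D3(BJ)/def2-SVP in the gas phase, in electronic energy, above the separated molecules. The fourth and last single point yields a barrier of 7.5 kcal/mol at ωB97X-D/def2-SVP//B3LYP-D3(BJ)/def2-SVP in the gas phase, in electronic energy, above the separated molecules.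

Now the other end of the path, the product `CC[C@]1(C)N=N[C@@](C)(C(C)=O)S1`. The optimisation level itself gives a reaction energy of -24.8 kcal/mol at B3LYP-D3(BJ)/def2-SVP in the gas phase, in electronic energy, between the separate, relaxed molecules of the two sides. The first single point comes to a reaction energy of -14.7 kcal/mol at B3LYP/6-31G(d)//B3LYP-D3(BJ)/def2-SVP in the gas phase, in electronic energy, between the separate, relaxed molecules of the two sides. The second yields a reaction energy of -14.1 kcal/mol at B3LYP/def2-SVP//B3LYP-D3(BJ)/def2-SVP in the gas phase, in electronic energy, between the separate, relaxed molecules of the two sides. Third in the row stands a reaction energy of -19.9 kcal/mol at B3LYP-D3(BJ)/def2-TZVP//B3LYP-D3(BJ)/def2-SVP in the gas phase, in electronic energy, between the separate, relaxed molecules of the two sides. Fourth in the row stands a reaction energy of -29.8 kcal/mol at ωB97X-D/def2-SVP//B3LYP-D3(BJ)/def2-SVP in the gas phase, in electronic energy, between the separate, relaxed molecules of the two sides.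

With the barriers written down, each one now goes against the optimisation level, in the order used above. Taking the first single point, with B3LYP-D3(BJ)/def2-SVP as the reference, B3LYP/6-31G(d)//B3LYP-D3(BJ)/def2-SVP gives a barrier, counted from the separated molecules, that is 10.3 kcal/mol higher, in electronic energy in the gas phase. For the second, with B3LYP-D3(BJ)/def2-SVP as the reference, B3LYP/def2-SVP//B3LYP-D3(BJ)/def2-SVP gives a barrier, counted from the separated molecules, that is 9.7 kcal/mol higher, in electronic energy in the gas phase. For the third, with B3LYP-D3(BJ)/def2-SVP as the reference, B3LYP-D3(BJ)/def2-TZVP//B3LYP-D3(BJ)/def2-SVP gives a barrier, counted from the separated molecules, that is 3.8 kcal/mol higher, in electronic energy in the gas phase. And for the fourth, with B3LYP-D3(BJ)/def2-SVP as the reference, ωB97X-D/def2-SVP//B3LYP-D3(BJ)/def2-SVP gives a barrier, counted from the separated molecules, that is 3.4 kcal/mol higher, in electronic energy in the gas phase. Outside that comparison, for steps of this kind the more reliable ωB97M-V/def2-TZVP puts the reaction energy about 9 kcal/mol lower than B3LYP-D3(BJ)/def2-TZVP does, which would make it about -29 kcal/mol for this step. ωB97M-V/def2-TZVP also gives this step a barrier of 7.2 kcal/mol, though there it is not clearly the better level.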